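Around the reacting atoms in `CC(=O)[C:2]1=[CH:10][C@@:8]2(C)[CH:5]=[CH:1][C@@H:3]1[C:6](=O)[O:11]2>>CC(=O)[c:2]1[cH:3][cH:1][cH:5][c:8](C)[cH:10]1.O=[C:6]=[O:11]`: C3 bears one hydrogen and the carbonyl carbon C6, C8 bears a methyl group and O11, and C2, right next to C3, bears an acetyl group. As drawn, from left to right, this step is a retro-Diels-Alder loss of carbon dioxide from the bicyclic adduct of a 2-pyrone and an alkyne.

The reactant has a six-membered carbon ring, C2, C10, C8, C5, C1 and C3, with C2-C10 and C1-C5 drawn as its two double bonds. C10, C5 and C1 each bear one hydrogen. A two-atom bridge, C6 and O11, spans the ring from C3 to C8, and C6 also carries a carbonyl oxygen. Two bonds break, C3-C6 and C8-O11, and these are the two links between the bridge and the ring. What is new in the larger product is the benzene ring on those six carbons: C3 now bears just its hydrogen, C8 just its methyl group, and C10 stands between the acetyl-bearing C2 and the methyl-bearing C8. The bridge leaves as carbon dioxide, where O11-C6 rises to a double bond.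

Electronic energies in the gas phase, barriers from the reactant at its lowest located minimum; both levels on geometries from B3LYP-D3(BJ)/def2-SVP. -0.8 kcal/mol: by so much this step's barrier moves from B3LYP/def2-SVP, 13.5 kcal/mol, to B3LYP-D3(BJ)/def2-SVP, 12.7 kcal/mol. The 357 steps of its class computed alike show -0.4 kcal/mol in the median for that change, eight of ten between -0.7 kcal/mol and -0.1 kcal/mol: this step lies under the lower end of that span. The barrier at B3LYP-D3(BJ)/def2-SVP of a next step computed alike is estimated by its barrier at B3LYP/def2-SVP with the class's median added, give or take 0.3 kcal/mol: it held in eight of ten or more of these steps. 0.8 kcal/mol is this step's miss with nothing added, 0.4 kcal/mol its miss with the median added (13.5 kcal/mol gives 13.1 kcal/mol, against 12.7 kcal/mol at B3LYP-D3(BJ)/def2-SVP); the second is outside the allowance. This step is one of the 357 steps counted.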